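`Fc1c(F)c(F)c([N:8]=[N+:5]=[N-:6])c(F)c1F.O=C1OC[CH:7]=[CH:9]1`

How does the group on N8 of an azide shape its reaction with a five-membered unsaturated lactone?

The two azides are `Fc1c(F)c(F)c([N:8]=[N+:5]=[N-:6])c(F)c1F` and `C=C[N:8]=[N+:5]=[N-:6]`, and the partner of both is `O=C1OC[CH:7]=[CH:9]1`. The pentafluorophenyl ring in the first and the vinyl group in the second stand on N8, the azide nitrogen that carries a substituent; N5 is the central nitrogen and N6 the terminal one. In the lactone, C9 stands next to the carbonyl carbon, and C7 stands next to the methylene group that bears the ring oxygen. The drawn reaction is `Fc1c(F)c(F)c([N:8]=[N+:5]=[N-:6])c(F)c1F.O=C1OC[CH:7]=[CH:9]1>>O=C1OC[C@H:7]2[N:8](c3c(F)c(F)c(F)c(F)c3F)[N:5]=[N:6][C@@H:9]12`, and the vinyl member runs the same way. Two bonds form, N8-C7 and N6-C9, and C7-C9 and N5-N8 each drop to a single bond. The product carries a new five-membered ring on the lactone ring. The group that varies sits on N8 itself, an atom that gains a bond.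

What does the exchange do to the barrier? How do the two new bonds stand at each transition state? Where does each member end?

Unless something else is named, barriers are counted from the separated molecules and given in electronic energy, in the gas phase, at ωB97M-V/def2-TZVP//B3LYP-D3(BJ)/def2-SVP. In the calculation, going from the vinyl member to the pentafluorophenyl member lowers the barrier in electronic energy above the separated molecules at ωB97M-V/def2-TZVP//B3LYP-D3(BJ)/def2-SVP in the gas phase by 1.9 kcal/mol, from 20.1 kcal/mol to 18.2 kcal/mol.

Now the two saddle points, one bond at a time. The charges are IAO charges and the bond orders are of Wiberg's kind, in the IAO basis, at B3LYP-D3(BJ)/def2-SVP. The group stands on N8. The bond to ask about next is N8-C7, and with it the charges on the atoms that react. In the optimised structures, the two members are about the same in the N8-C7 distance, the charge on N8, the charge on N6, the charge on C7 and the charge on C9, all at the transition state.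

The other new bond, N6-C9, starts from the opposite end of the azide chain. What length does it have in each member? The transition states show an N6-C9 distance of 2.12 Å at the transition state of the pentafluorophenyl member and an N6-C9 distance of 2.15 Å at the transition state of the vinyl member.

How do the two distances compare within one member? N8-C7 at the transition state of the pentafluorophenyl member, 2.07 Å, is shorter than N6-C9, 2.12 Å, and N6-C9 at the transition state of the vinyl member, 2.15 Å, is longer than N8-C7, 2.07 Å. How far has each bond come within its member? N8-C7 and N6-C9 are about equally far along at the transition state of the pentafluorophenyl member, and N8-C7 and N6-C9 are about equally far along at the transition state of the vinyl member. And where on the path does the saddle point stand? The transition state is early in both members.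

The step ends at the products `O=C1OC[C@@H]2[C@H]1N=NN2c1c(F)c(F)c(F)c(F)c1F` and `C=CN1N=N[C@@H]2C(=O)OC[C@@H]21`, and for this end point the reaction energy in electronic energy between the separate, relaxed molecules of the two sides at ωB97M-V/def2-TZVP//B3LYP-D3(BJ)/def2-SVP in the gas phase for the vinyl member, -26.9 kcal/mol, is lower than that for the pentafluorophenyl member, -23.6 kcal/mol. Last comes the geometry's own level, where the barrier in electronic energy above the separated molecules at B3LYP-D3(BJ)/def2-SVP in the gas phase for the pentafluorophenyl member, 12.6 kcal/mol, is lower than that for the vinyl member, 14.2 kcal/mol.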